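`O=[N+]([O-])c1ccc([N+:3](=[CH2:6])[CH-:10]/[CH:7]=[CH:9]\[CH3:4])cc1`

The bonds to make and break are H4-C6 and H4-C4, and the drawing to read them from is `O=[N+]([O-])c1ccc([N+:3](=[CH2:6])[CH-:10]/[CH:7]=[CH:9]\[CH3:4])cc1>>O=[N+]([O-])c1ccc([N:3]([CH3:6])/[CH:10]=[CH:7]\[CH:9]=[CH2:4])cc1`. As drawn, from left to right, this step is a [1,6] shift of hydrogen from a methyl group, cis to the dipole on the far carbon of the vinyl group, to the methylene end of a vinyl azomethine ylide, giving an N-methyl-1-aminodiene. The left side is an open-chain ylide. N3 carries a formal plus charge and has three carbon neighbours: C6 through a double bond, C10 through a single bond, and a carbon of a benzene ring that has a nitro group in the para position. C6 is a methylene carbon with two hydrogens. C10 carries one hydrogen and the formal minus charge. From C10 the chain runs to C7, then through the C9-C7 double bond, drawn cis, to C4, the methyl carbon that holds H4 and two other hydrogens. C4 and C6 are the two ends of a six-atom chain: C4, C9, C7, C10, N3, C6. The right side is neutral at N3 and at C10. N3-C6 drops to a single bond, and with H4 on it, C6 is a methyl carbon on nitrogen. C7-C10 rises to a double bond, drawn cis, with N3 and C9 on one side of it. C9-C7 drops to a single bond. C4-C9 rises to a double bond, and C4, with two hydrogens left, is the terminal methylene of the diene that has N3 on its other end. A reaction energy is the difference between the reactant and the product, each at its lowest located minimum; the comparison is of electronic energies in the gas phase; the two levels differ in how the energy is computed, not in the structures: the geometries are those of B3LYP-D3(BJ)/def2-SVP. From M06-2X/def2-TZVP to ωB97M-V/def2-TZVP this step's reaction energy goes from -33.4 kcal/mol to -34.4 kcal/mol; that is a shift of -1.0 kcal/mol. Among the 127 steps counted for this class, the median shift is -1.7 kcal/mol, with eight of ten between -2.6 kcal/mol and -1.0 kcal/mol; among those counted, this step lies at the upper end of that span. For a further step in this class, take 1.7 kcal/mol off the value at M06-2X/def2-TZVP, and the result estimates that step's reaction energy at ωB97M-V/def2-TZVP, usually to within 0.9 kcal/mol, as far as that span reaches from the median; the margin is on the shift between the two levels alone, not on how accurate either level is; a margin of more than half the median (0.9 kcal/mol on 1.7 kcal/mol) leaves the sign of the shift settled in eight cases of ten and its size open between -2.6 kcal/mol and -1.0 kcal/mol: what carries over is which way, not how far. This step by the rule: -33.4 kcal/mol less 1.7 kcal/mol comes to -35.1 kcal/mol; the value computed at ωB97M-V/def2-TZVP is -34.4 kcal/mol; the difference, 0.7 kcal/mol, is inside the margin; if the 1.7 kcal/mol is left out, the gap comes to 1.0 kcal/mol.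

How often such an estimate holds was counted on some computed cases of the class; for further cases it may hold less often.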